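`C[Si:1]Cl.C[SiH:8](C)C`

Si1 carries one methyl group and one chlorine atom and nothing else, whereas Si8 carries three methyl groups and H8. The reaction as drawn is `C[Si:1]Cl.C[SiH:8](C)C>>C[Si@@H:1](Cl)[Si:8](C)(C)C`. Two bonds form at Si1, namely Si1-Si8 and Si1-H8, and Si8-H8 breaks, so H8 moves from one silicon to the other and Si1 carries four substituents in the drawn product. The step drawn here, read from left to right, is an insertion of a silylene into the Si-H bond of a hydrosilane. The silylene in this step bears a hetero atom on its silicon.

The forecaster pictured the empty orbital of Si1 engaging the electron pair of the Si8-H8 bond. It reasoned that H8 would cross as a hydride-like fragment with Si8 coming along behind it. The forecaster expected Si1-H8 to develop ahead of the rupture of Si8-H8 because it thought the hydrogen small and mobile. The forecaster argued that the lone pairs of the chlorine would feed the empty orbital and make Si1 a weaker electrophile, so that a real barrier should remain. It expected the methyl groups on Si8 to help the transfer and offset this in part. The forecaster judged that the transition state should lie early because the silylene should be a high-energy fragment and the silicon-silicon bond should release much energy on forming. It expected the saddle point to look like the complex of the two partners with H8 only beginning to bridge. The forecaster assumed no intermediate and no shoulder, so the path should be one continuous stage.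

Two conventions apply to everything that comes next. The level is B3LYP-D3(BJ)/def2-SVP in the gas phase and the energies are given in electronic energy, unless something else is named; a barrier is counted from the complex of the two partners. Bond orders are Wiberg bond orders in the IAO basis.

For the three atoms Si1, Si8 and H8, 1% into the stretch of the path in which the bonds change, the electronic energy at B3LYP-D3(BJ)/def2-SVP in the gas phase stands at 5.1 kcal/mol above the complex of the two partners; Si1-Si8 is 2.87 Å long (bond order 0.19), Si1-H8 is 1.83 Å long (0.30), Si8-H8 is 1.53 Å long (0.63). Where does the transition state lie? The transition state lies at 59% of the stretch of the path in which the bonds change. The blind forecast that the transition state would be early does not hold: judged by how far the bond changes have come at the transition state, 56% on average (under 40% early, over 60% late), the transition state is central; the per cent of the stretch says where it lies on the way, which is another measure.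

How high is that saddle point? The calculation finds a 9.5 kcal/mol barrier in electronic energy above the complex of the two partners at ωB97M-V/def2-TZVP//B3LYP-D3(BJ)/def2-SVP in the gas phase. The profile of the path itself carries a 13.5 kcal/mol barrier in electronic energy above the complex of the two partners at B3LYP-D3(BJ)/def2-SVP in the gas phase. The blind forecast of 8.0 kcal/mol for the barrier in electronic energy above the complex of the two partners at B3LYP-D3(BJ)/def2-SVP in the gas phase lies 5.5 kcal/mol under the calculated value.

Do the three bonds change together or one after the other? Si1-Si8 reaches half of its change at 52% of the stretch of the path in which the bonds change. Si1-H8 reaches half of its change at 55% of that stretch, and Si8-H8 reaches half of its change at 57% of that stretch. At the transition state, Si1-H8 and Si8-H8 are about equally far along. Regarding the sequence, the blind forecast that Si1-H8 would change before Si8-H8 along the path stays open: the calculation does not settle it.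

Turning once more to Si1-Si8, Si1-H8 and Si8-H8, 100% into the stretch of the path in which the bonds change, the electronic energy at B3LYP-D3(BJ)/def2-SVP in the gas phase stands at 0.9 kcal/mol below the complex of the two partners; Si1-Si8 is 2.35 Å long (bond order 0.87), Si1-H8 is 1.54 Å long (0.88), Si8-H8 is 2.44 Å long (0.03). At 100% of that stretch the path is not yet at its end: the energy there lies 32.6 kcal/mol above the minimum at the product end of the path. The step has a reaction energy in electronic energy between the minima at the two ends of the path at B3LYP-D3(BJ)/def2-SVP in the gas phase that comes to -33.5 kcal/mol. The blind forecast that the path would run in one stage holds: the path has a single stage.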